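Here is the step as drawn: `C=C1O[CH2:3][C:7](=O)[NH:6][C:4]1=O>>C=C1O[CH2:3][C:4]1=O.O=[C:7]=[NH:6]`. A carbon-carbon bond forms, a carbon-carbon bond breaks, a carbon-nitrogen bond breaks and a carbon-nitrogen single bond becomes a double bond: this pattern the step shares with the other members of its class, steps that start from one molecule, all from two public data sets, all recomputed alike. In the steps of one class the same bonds change and the same ones share an atom; the members have at most 10 non-hydrogen atoms. An imide is what stands out in this ring: N6 carries one hydrogen and sits between two carbonyl carbons, C7 and C4. C3 is a methylene carbon with the ring oxygen on one side and the carbonyl carbon C7 on the other. C4, besides its carbonyl oxygen and N6, is bonded to the ring carbon that bears the exocyclic methylene group, and that same ring carbon also holds the ring oxygen. The ring has six atoms: that carbon, the oxygen, C3, C7, N6 and C4. In the step, C3-C7 and N6-C4 break, C3-C4 forms, and N6-C7 rises to a double bond. C3, C7, N6 and C4 are the reacting atoms, and at the saddle point they form a ring of four atoms. The molecule comes apart into two fragments. The new C3-C4 bond closes a four-membered ring, an oxetanone in which C4 is the ketone carbon between C3 and the ring carbon with the methylene group. The other fragment is isocyanic acid, where C7 now bears double bonds to its oxygen and to N6. Gas phase, electronic energies, barriers from the minimum at the reactant end of the path; the geometries come from B3LYP-D3(BJ)/def2-SVP. 97.4 kcal/mol at B3LYP-D3(BJ)/def2-SVP, 97.8 kcal/mol at ωB97M-V/def2-TZVP: this step's barrier moves by +0.4 kcal/mol between the two. Of its class 162 steps are computed alike: for them that move has a median of +2.0 kcal/mol, and eight of ten lie between -2.4 kcal/mol and +4.5 kcal/mol: this step lies inside that span. Here the allowance outweighs the class's median move, +2.0 kcal/mol; for a next step computed alike expect the barrier at ωB97M-V/def2-TZVP within 4.4 kcal/mol of its barrier at B3LYP-D3(BJ)/def2-SVP plus the class's median: it held in eight of ten or more of these steps. Left as it stands, this step's 97.4 kcal/mol at B3LYP-D3(BJ)/def2-SVP lies 0.4 kcal/mol from its barrier at ωB97M-V/def2-TZVP; adding the median gives 99.4 kcal/mol and leaves 1.6 kcal/mol: within the allowance; on this step the median added makes the miss larger, not smaller. This step is itself among the 162 steps counted.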